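In `C[S:8][O:7][CH2:2][C:6]#[C:9]C1OCCO1`, a methyl group sits on S8, and S8 is bonded to O7, which is bonded to the methylene carbon C2. C2 is joined to the alkyne carbon C6. The other alkyne carbon, C9, carries a five-membered ring with two oxygen atoms, attached through the acetal carbon between those oxygens. The step as drawn is `C[S:8][O:7][CH2:2][C:6]#[C:9]C1OCCO1>>C[S@:8](=[O:7])[C:9](C1OCCO1)=[C:6]=[CH2:2]`. The step drawn here, read from left to right, is a [2,3]-sigmatropic rearrangement of a propargylic sulfenate to an allenyl sulfoxide. C9-S8 forms and C2-O7 breaks. C6-C2 rises to a double bond, O7-S8 rises to a double bond, and C9-C6 is drawn double in place of triple. At the transition state, the reacting atoms form a ring of five atoms.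

The forecaster reasoned that no charges would build up and that no intermediate would form. The forecaster judged the acetal group on C9 mildly electron withdrawing and expected it to raise the barrier slightly. The sulfur-oxygen bond of the sulfoxide should be much stronger than the sulfur-oxygen single bond of the sulfenate. The forecaster mistakenly thought that trading the carbon-oxygen bond for a new carbon-sulfur bond should add to that drive, but a carbon-sulfur bond is generally the weaker of the two, so the trade works against the drive. The new allene should offset part of it. The forecaster concluded that the step would be strongly downhill.

What follows is electronic energy at ωB97M-V/def2-TZVP on geometries from B3LYP-D3(BJ)/def2-SVP in the gas phase, with each barrier counted from the reactant at its lowest located minimum, wherever nothing else is named. The saddle point stands at a barrier of 17.0 kcal/mol in electronic energy above the reactant at its lowest located minimum at ωB97M-V/def2-TZVP//B3LYP-D3(BJ)/def2-SVP in the gas phase. The blind forecast of 17.0 kcal/mol for the barrier in electronic energy above the reactant at its lowest located minimum at ωB97M-V/def2-TZVP//B3LYP-D3(BJ)/def2-SVP in the gas phase proved exactly right, which counts as a hit.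

Zero-point energy is the vibrational energy that a molecule keeps even in its lowest vibrational state. With this term included, the saddle point stands at a barrier of 15.4 kcal/mol in electronic energy with zero-point energy above the reactant at its lowest located minimum at ωB97M-V/def2-TZVP//B3LYP-D3(BJ)/def2-SVP in the gas phase. Enthalpy comes next, with a barrier of 15.0 kcal/mol in enthalpy above the reactant at its lowest located minimum at ωB97M-V/def2-TZVP//B3LYP-D3(BJ)/def2-SVP in the gas phase. The step to free energy brings a barrier of 17.0 kcal/mol in free energy (harmonic, 1 atm) above the reactant at its lowest located minimum at ωB97M-V/def2-TZVP//B3LYP-D3(BJ)/def2-SVP in the gas phase. Going from electronic energy to free energy (harmonic, 1 atm) at B3LYP-D3(BJ)/def2-SVP in the gas phase moves the barrier, counted from the reactant at its lowest located minimum, by 0.0 kcal/mol: the two values count as about the same. A change of standard state gives a barrier of 17.0 kcal/mol in free energy (harmonic, 1 M) above the reactant at its lowest located minimum at ωB97M-V/def2-TZVP//B3LYP-D3(BJ)/def2-SVP in the gas phase. The treatment of low modes then gives a barrier of 16.3 kcal/mol in free energy (low modes after Grimme, 1 atm) above the reactant at its lowest located minimum at ωB97M-V/def2-TZVP//B3LYP-D3(BJ)/def2-SVP in the gas phase. With both changes in place, the calculation has a barrier of 16.3 kcal/mol in free energy (low modes after Grimme, 1 M) above the reactant at its lowest located minimum at ωB97M-V/def2-TZVP//B3LYP-D3(BJ)/def2-SVP in the gas phase. Going from electronic energy to free energy (low modes after Grimme, 1 M) at B3LYP-D3(BJ)/def2-SVP in the gas phase moves the barrier, counted from the reactant at its lowest located minimum, by 0.7 kcal/mol: the two values count as about the same.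

The path also has a starting point of its own. The climb from it comes to a barrier of 17.0 kcal/mol in electronic energy above the minimum at the reactant end of the path at ωB97M-V/def2-TZVP//B3LYP-D3(BJ)/def2-SVP in the gas phase.

The path ends with a 3.8 kcal/mol reaction energy in electronic energy between the minima at the two ends of the path at B3LYP-D3(BJ)/def2-SVP in the gas phase. Its counterpart is a -5.5 kcal/mol reaction energy in electronic energy between the minima at the two ends of the path at ωB97M-V/def2-TZVP//B3LYP-D3(BJ)/def2-SVP in the gas phase. The two species give a -5.4 kcal/mol reaction energy in electronic energy between the reactant and the product, each at its lowest located minimum at ωB97M-V/def2-TZVP//B3LYP-D3(BJ)/def2-SVP in the gas phase. The blind forecast of -20.0 kcal/mol for the reaction energy in electronic energy between the reactant and the product, each at its lowest located minimum at ωB97M-V/def2-TZVP//B3LYP-D3(BJ)/def2-SVP in the gas phase proved 14.6 kcal/mol too low.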